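Each reacting atom in `[H]/N=C1/C[C@@H:8]2[CH-:9][N@H+:5]12>>[H]/N=C1/C[CH:8]=[CH:9][NH:5]1` carries one hydrogen. A methylene group is bonded to C8, an imine carbon is bonded to N5, and C9 has N5 and C8 as its only neighbours among the heavy atoms. A carbon-nitrogen bond breaks and a carbon-carbon single bond becomes a double bond: this step and the other members of its class, steps that start from one molecule, taken from a public data set and computed anew, share this pattern of bonds. Of a structure only the changing bonds, and which of them have an atom in common, decide on membership; 10 non-hydrogen atoms is the largest member's size.

What kind of molecule is the reactant? It is a bicycle of two rings that share one edge, the bond between N5 and C8. The three-membered ring holds N5, C8 and C9. The four-membered ring holds N5, C8, the methylene carbon and the imine carbon, whose exocyclic nitrogen bears one hydrogen.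

Where do the formal charges stand? N5 has four bonds, to its hydrogen, C8, C9 and the imine carbon, and bears a formal positive charge. C9, directly bonded to it, bears a formal negative charge, and the molecule as a whole is neutral.

Which drawn bonds change? N5-C8 breaks, and this is the shared edge. C9-C8 rises to a double bond.

What is new in the product? One five-membered ring takes the place of the two rings, and C8 and C9 are the two carbons of its double bond, each with one hydrogen. N5 now has three bonds and no charge, and C9 has no charge.

What do the reacting atoms form at the saddle point? There N5, C8 and C9 form a ring of three atoms.

The two barriers are taken from the minimum at the reactant end of the path; one level serves throughout, B3LYP-D3(BJ)/def2-SVP, for geometries and harmonic frequencies too; free energies are for an ideal gas at 1 atm, 298.15 K; in this class one molecule passes through the saddle point. To the electronic barrier are added the changes in zero-point energy and thermal enthalpy and the entropy term, which is minus the temperature times the change in entropy. A correction of -0.8 kcal/mol leads from this step's barrier of 8.2 kcal/mol in electronic energy to 7.4 kcal/mol in free energy. -1.0 kcal/mol is the median correction over 74 of the class's steps, and -1.6 kcal/mol to -0.5 kcal/mol holds four in five of them; the step told here lies inside that range. With 1.0 kcal/mol taken off, the electronic barrier met the barrier in free energy within 0.6 kcal/mol in at least four of five counted steps; the same serves for a further step of the class. Applied here the rule yields 7.2 kcal/mol, the calculation 7.4 kcal/mol; that leaves 0.2 kcal/mol, which is inside the margin.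

How often such an estimate holds was counted on some computed cases of the class; for further cases it may hold less often.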